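Notes to self on this pair, starting from the drawings. The first molecule is `COCc1ccc([C:6]#[N+:4][S-:8])cc1`. C6 carries the aryl ring, which has the methoxymethyl group in the para position, and C6 is triple-bonded to N4, which is bonded to S8. N4 has a formal positive charge and S8 a formal negative charge, and S8 bears no substituent at all. The second molecule is `Br[C:2]#[CH:7]`, a carbon-carbon triple bond with bromine on C2 and hydrogen on C7. Each molecule brings two reacting ends, so there are two ways to pair them.

That is the fork. On the substituted carbon at sulfur path, C6-C7 forms and S8-C2 forms. The bromine then stands on the ring carbon bonded to sulfur, as in `COCc1ccc(-[c:6]2[cH:7][c:2](Br)[s:8][n:4]2)cc1`. On the substituted carbon at carbon path, C6-C2 forms and S8-C7 forms. The bromine then stands on the ring carbon bonded to C6, as in `COCc1ccc(-c2nscc2Br)cc1`. Either product is drawn with a five-membered ring.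

From these structures one would expect S8 to act as the soft, nucleophilic end and C6 as the electrophilic end. The forecaster reasoned that the bromine would drain C2 and that C7 would keep more negative character. It reasoned that pairing S8 with C2 and C6 with C7 would match these ends. The forecaster expected that the other path would bring the bromine next to the aryl ring, and that the small sulfur would be the kinder neighbour. The forecaster judged that both lines of thought would give the path with the substituted carbon at sulfur the lower barrier.

Barriers are counted from the separated molecules; unless something else is named they are given in electronic energy, in the gas phase, at ωB97M-V/def2-TZVP//B3LYP-D3(BJ)/def2-SVP. On the two barriers, the blind forecast that the substituted carbon at sulfur path would have the lower barrier does not hold: the barrier in electronic energy above the separated molecules at ωB97M-V/def2-TZVP//B3LYP-D3(BJ)/def2-SVP in the gas phase on the substituted carbon at sulfur path, 12.0 kcal/mol, and that on the substituted carbon at carbon path, 11.0 kcal/mol, are about the same.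

Now each transition state in turn. Bond orders are Wiberg bond orders in the IAO basis, at B3LYP-D3(BJ)/def2-SVP. Take the substituted carbon at sulfur path. There C6-C7 stands at 18% of its change in bond order at the transition state of the substituted carbon at sulfur path, and S8-C2 stands at 18% of its change in bond order. S8-C2 and C6-C7 are about equally far along at the transition state of the substituted carbon at sulfur path.

Same question for the substituted carbon at carbon path, with C6-C2 and S8-C7 as the new bonds. Here C6-C2 stands at 17% of its change in bond order at the transition state of the substituted carbon at carbon path, and S8-C7 stands at 21% of its change in bond order. S8-C7 and C6-C2 are about equally far along at the transition state of the substituted carbon at carbon path.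

Back to the barriers, side by side: the barrier in electronic energy above the separated molecules at ωB97M-V/def2-TZVP//B3LYP-D3(BJ)/def2-SVP in the gas phase of the substituted carbon at carbon path and that of the substituted carbon at sulfur path lie 1.0 kcal/mol apart, which counts as about the same. The substituted carbon at carbon path and the substituted carbon at sulfur path lie too close to name a winner.

What do the two transition states look like next to each other? The mean share of their change in bond order that the two forming bonds have made at the transition state of the substituted carbon at sulfur path, 18%, and that at the transition state of the substituted carbon at carbon path, 19%, are about the same. The transition state is early in both paths. On the balance between the two new bonds, the synchronicity at the transition state of the substituted carbon at carbon path, 0.90, is smaller than that at the transition state of the substituted carbon at sulfur path, 1.00.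

Then the products: the reaction energy in electronic energy between the separate, relaxed molecules of the two sides at ωB97M-V/def2-TZVP//B3LYP-D3(BJ)/def2-SVP in the gas phase on the substituted carbon at sulfur path, -90.2 kcal/mol, and that on the substituted carbon at carbon path, -89.8 kcal/mol, are about the same. Last, the barriers once more: the barrier in electronic energy above the separated molecules at B3LYP-D3(BJ)/def2-SVP in the gas phase on the substituted carbon at sulfur path, 8.1 kcal/mol, and that on the substituted carbon at carbon path, 7.6 kcal/mol, are about the same.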